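Begin with what the drawing shows: `c1c(c(Cn2c(=O)c(n[c:5]([Cl:9])c2Cc2ccccc2)Cl)ccc1)OC.C1[NH:8]CCC1>>C1CCC[NH+:8]1[c:5]1nc(Cl)c(=O)n(Cc2ccccc2OC)c1Cc1ccccc1.[Cl-:9]`. The substrate holds a six-membered ring with two nitrogens. In that ring, C5 carries Cl9. One neighbour of C5 is a ring nitrogen that bears no substituent, and the other is a ring carbon bearing a benzyl group. A second chlorine sits on the ring carbon next to the carbonyl group. In the pyrrolidine, N8 carries one hydrogen and two ring carbons. C5-N8 forms and C5-Cl9 breaks. On the product side N8 carries a positive charge and Cl9 stands as chloride. The step is an attack of a neutral amine on a heteroaryl carbon that carries chlorine.

What would a reader of these structures expect? The forecaster reasoned that separating charge would be the main source of the barrier. The forecaster thought that the ring nitrogen next to C5 would help by taking up negative charge. The forecaster judged that the amide nitrogen and the benzyl-bearing neighbour would make attack at C5 somewhat harder. The forecaster pictured a late transition state because the charge-separated side should lie uphill. The new C5-N8 bond should be well formed there, and C5-Cl9 should be clearly stretched.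

To test that, reference lengths are needed. On the reactant side the computed structure shows C5-Cl9 at 1.74 Å at the path's start. On the product side the computation shows a C5-N8 distance of 1.45 Å at the product end of the path. And how far apart do these atoms stand at the transition state? The computed geometry there has 1.80 Å for C5-N8 and 2.02 Å for C5-Cl9 in the transition structure. The forecast of 1.72 Å for C5-N8 ended up 0.08 Å too short. For the bond to chlorine, the forecast of 2.20 Å for C5-Cl9 ended up 0.18 Å too long.

Lengths alone leave a question open: how much bonding do they carry? GFN2-xTB provided charges and Wiberg bond orders. The transition state carries C5-N8 with a bond order of 0.52 at the transition state and C5-Cl9 with a bond order of 0.66.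

Which partner supplies the electrons? The pyrrolidine has given up charge at the saddle point, and the substrate has taken up charge at the transition state.

How large is the barrier? Its setting has to be named before any figure can be trusted. A neural network potential named OrbMol v2 produced both geometries and energies. The zero is the partners' complex, with gas-phase electronic energy, where nothing else is named. The climb comes out as a barrier of 41.5 kcal/mol. The blind guess of 33.0 kcal/mol for the barrier proved 8.5 kcal/mol too low. A single starting conformer underlies the barrier.

Where does the step finish? The calculation closes it with a reaction energy of -14.5 kcal/mol, from start to end of the path, the products lying together as an ion pair. At this level and from this zero, the guess that the charge-separated side would lie uphill did not hold. The potential was built to copy ωB97M-V/def2-TZVPD. One shift fitted to DFT on related steps lowered the energy of the saddle point by three tenths of a kcal/mol.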